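On seeing the two structures, the forecaster thought of a carbonyl-ene reaction, with the enol ether expected to serve as the ene partner and the aldehyde as the enophile. The reactants are `COC(C)=C(C)C` and `C=O`, and the whole step with its labels is `CO[C:1](=[C:5](C)C)[CH3:2].[O:7]=[CH2:6]>>CO[C:1]([C:5](C)(C)[CH2:6][OH:7])=[CH2:2]`. As drawn, C5-C6 forms, O7-H2 forms and C2-H2 breaks. C5-C1 and C6-O7 drop to single bonds and C1-C2 rises to a double bond. The six reacting atoms make up a ring at the transition state, and the product side is one molecule, `C=C(OC)C(C)(C)CO`.

The forecaster reasoned that the methoxy group on C1 would push electron density onto C5. It reasoned that the new carbon-carbon bond should therefore form with polar character, and that the carbonyl oxygen would pick up negative charge. The forecaster expected the carbon-carbon bond to be rather advanced at the transition state, with a distance shorter than a synchronous ene reaction would show. The carbon-hydrogen bond was expected to be only moderately stretched, with the hydrogen closer to carbon than to oxygen. Weighing both changes, the forecaster judged that the transition state would be central.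

On the barrier, the forecaster argued that the aldehyde is small and highly electrophilic, and that the two methyl groups on C5 should make that carbon more nucleophilic at small cost. It expected a barrier below that of a plain alkene in the same kind of reaction. The forecaster thought that something would remain to pay, since a six-membered cyclic arrangement would have to be organised with no acid to activate the aldehyde.

Now the geometry of the saddle point. The calculation gives 1.86 Å for C5-C6 and 1.44 Å for O7-H2 and 1.24 Å for C2-H2 at the transition state. A word on definitions comes next: bond orders are Wiberg bond orders in the IAO basis and charges are IAO charges, at B3LYP-D3(BJ)/def2-SVP on the data set's geometries. In these terms the calculation gives a C5-C6 bond order of 0.58 at the transition state and a C2-H2 bond order of 0.60, beside an O7-H2 bond order of 0.29. On the shares of change: C5-C6 stands at 61% of its change in bond order, and C2-H2 stands at 38% of its change in bond order. For the bond to oxygen, O7-H2 stands at 34% of its change in bond order. The two bonds of the allyl unit come out alike, with a C5-C1 bond order of 1.24 and a C1-C2 bond order of 1.24, and the carbonyl shows a C6-O7 bond order of 1.35. The charges at the carbonyl are -0.54 e on O7 and 0.03 e on C6. Across the three forming and breaking bonds, on average the three forming and breaking bonds stand at 44% of their change in bond order, and the calculation gives a synchronicity of 0.81 at the transition state.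

The energies need their convention: barriers are counted from the separate reactants, each as the data set optimised it on its own; unless something else is named they are given in electronic energy, in the gas phase, at B3LYP-D3/TZVP. Bond orders and charges are ours, at B3LYP-D3(BJ)/def2-SVP on the geometries of the RGD1 data set; the energies are that set's own, at B3LYP-D3/TZVP; the set assigned the saddle point to this reaction with a trained classifier, and it reports no path followed from it at a DFT level. For the forward direction the calculation gives a barrier of 15.5 kcal/mol in electronic energy at B3LYP-D3/TZVP in the gas phase (above the separate reactants, each as the data set optimised it on its own). The two sides are related by a reaction energy in electronic energy at B3LYP-D3/TZVP in the gas phase (between the molecules of the two sides, each as the data set optimised it on its own) that comes to -19.8 kcal/mol. For the way back the calculation gives a reverse barrier of 35.2 kcal/mol in electronic energy at B3LYP-D3/TZVP in the gas phase (above the product as the data set optimised it on its own).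

The verdicts can be taken item by item. On the carbon-carbon distance: the blind forecast of 2.05 Å for C5-C6 at the transition state came out 0.19 Å too long. On the carbon-hydrogen distance: the forecast of 1.28 Å for C2-H2 came out 0.04 Å too long, which counts as a hit. On the position of the saddle point: the blind forecast that the transition state would be central holds: the saddle point is central. On the barrier: the blind forecast of 20.0 kcal/mol for the barrier in electronic energy at B3LYP-D3/TZVP in the gas phase (above the separate reactants, each as the data set optimised it on its own) came out 4.5 kcal/mol too high.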